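`CC(=O)[C:5]1=[CH:1][C@H:4](C)[S:6](=O)(=O)[CH2:3]1>>CC(=O)[C:5](/[CH:1]=[CH:4]/C)=[CH2:3].O=[S:6]=O`

`CC(=O)OC[C:5]1=[CH:1][C@H:4](C)[S:6](=O)(=O)[CH2:3]1>>CC(=O)OC[C:5](/[CH:1]=[CH:4]/C)=[CH2:3].O=[S:6]=O`

The two reactions drawn here belong to one class: read from left to right, each is a cheletropic loss of sulfur dioxide from a 3-sulfolene to a diene.

What stays the same in the acetyl member and the acetoxymethyl member is the core: a ring of five atoms, four carbons and one sulfur, with two oxygens on the sulfur and one carbon-carbon double bond in the ring. Going round the ring by label, S6 is bonded to C4 and C3, C4 to C1, C1 to C5 by the double bond, and C5 back to C3. C4 is a stereocentre and carries a methyl group; C3 is a methylene. In both reactions the sulfur leaves: C4-S6 breaks and C3-S6 breaks. No bond forms between atoms that were apart. The double bonds of the carbon chain shift instead: C4-C1 rises to a double bond, C5-C3 rises to a double bond, and C1-C5 drops to a single bond. The one thing changed is the group on C5: an acetyl group in the acetyl member, an acetoxymethyl group in the acetoxymethyl member. C5 is in neither breaking bond; it sits next to C3, the carbon at one end of the breaking bond C3-S6. The products are sulfur dioxide and an open-chain diene, with the methyl at one end, C3 as a methylene at the other, and the group still on C5.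

For either member a barrier is the height above the reactant at its lowest located minimum; each structure is the one optimised at B3LYP-D3(BJ)/def2-SVP, whatever the level of its energy; two barriers that lie 1.0 kcal/mol or less apart count as too close to call; the numbers compared are electronic energies in the gas phase.

At B3LYP/def2-SVP, the acetyl member has a barrier of 18.8 kcal/mol and the acetoxymethyl member one of 17.3 kcal/mol, a gap of 1.5 kcal/mol with the acetoxymethyl member as the lower.

For the acetyl member the barrier at B3LYP-D3(BJ)/def2-SVP is 19.2 kcal/mol, for the acetoxymethyl member it is 16.2 kcal/mol; the gap is 3.0 kcal/mol, and the lower barrier is the acetoxymethyl member's.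

The barriers move by +0.4 kcal/mol for the acetyl member and by -1.1 kcal/mol for the acetoxymethyl member between B3LYP/def2-SVP and B3LYP-D3(BJ)/def2-SVP: the gap (the acetoxymethyl member's barrier less the acetyl member's) goes from -1.5 kcal/mol to -3.0 kcal/mol and so moves by 1.5 kcal/mol.

Taking the counted pairs of the class together, 397 pairs of 293 reactions, a barrier's move has a median size of 0.7 kcal/mol, a gap's move one of 0.5 kcal/mol, and eight of ten gaps move by no more than 1.1 kcal/mol; counted over the 246 pairs whose gap is called at B3LYP/def2-SVP: the same order at B3LYP-D3(BJ)/def2-SVP in 192, the other order in none, too close to call in 54; this pair is one of those counted.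

Should a further pair of this class come up, take the gap at B3LYP/def2-SVP as the estimate of the gap at B3LYP-D3(BJ)/def2-SVP, usually to within 1.1 kcal/mol; a single barrier moves further, though by less than twice as much: 0.7 kcal/mol in the median against 0.5 kcal/mol; how true either level is lies outside these numbers.

With 1.5 kcal/mol, the move of this pair's gap lies beyond the 1.1 kcal/mol that eight of ten keep; the acetoxymethyl member has the lower barrier at B3LYP/def2-SVP and at B3LYP-D3(BJ)/def2-SVP alike: the order holds.

How often such an estimate holds was counted on some computed cases of the class; for further cases it may hold less often.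

The barriers are better taken from ωB97M-V/def2-TZVP, which on the same geometries gives 32.9 kcal/mol for the acetyl member and 30.7 kcal/mol for the acetoxymethyl member.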